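I start with what the forecaster could see: two structures, the bonds that change, the level and the medium. It could see no number of the calculation. I begin from the same drawing.

Here is the step: `CC(C)[C:1](C(C)C)=[C:9]=O.[CH:2]#[CH:4]>>CC(C)[C:1]1(C(C)C)[C:9](=O)[CH:2]=[CH:4]1`. As drawn, from left to right, this step is a [2+2] cycloaddition of a ketene with an alkyne to a cyclobutenone. Partner A is `CC(C)[C:1](=[C:9]=O)C(C)C`, which bears C1 and C9, and partner B is `[CH:2]#[CH:4]`, which bears C2 and C4.

I read the drawing atom by atom. C1 bears two isopropyl groups and a double bond to C9. C9 bears the oxygen. C2 and C4 are joined by a triple bond, and each carries one hydrogen. Two bonds form: C1-C4 and C9-C2. C1-C9 drops to a single bond. C2-C4 goes from triple to double as drawn. The drawn product holds a four-membered ring.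

Now the forecaster's line of thought. The forecaster reasoned that C9 would be the electrophilic carbon because the carbon-oxygen double bond would drain electron density from it. It thought the two isopropyl groups would push electron density toward C1. It expected the alkyne to attack C9 through C2. The forecaster expected a short and well-developed C9-C2 contact at the transition state. It expected C1-C4 to stay long and to form later. It reasoned that the isopropyl groups at C1 and the bending of the linear alkyne would hinder that closure.

The barrier came next in that reasoning. The forecaster judged acetylene a poor partner. It thought that bringing two molecules into a tight and twisted arrangement would carry a penalty. It reasoned that the isopropyl groups would add resistance at C1. All of these costs should go into the barrier. The forecaster concluded that the transition state would be central because one bond would be largely made while the other would be barely begun.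

Now I go to the calculation, one item at a time. I start at the saddle point, with the contact at C1. The optimised structure has C1-C4 at 2.80 Å at the transition state. The forecast of 2.50 Å for C1-C4 came out 0.30 Å too short. For scale, the closed ring has C1-C4 at 1.54 Å at the product end of the path.

Now the contact at C9. The saddle point has C9-C2 at 1.68 Å at the transition state. The forecast of 1.90 Å for C9-C2 came out 0.22 Å too long. The closed ring has C9-C2 at 1.49 Å at the product end of the path.

Lengths are settled, so I move to bond orders and charges. The bond orders are of Wiberg's kind, in the IAO basis and the charges are IAO charges, at B3LYP-D3(BJ)/def2-SVP.

How far has each new bond come? The calculation has C1-C4 with a bond order of 0.23 at the transition state and C9-C2 with a bond order of 0.64. C1-C4 stands at 23% of its change in bond order. C9-C2 stands at 62% of its change in bond order. The partners' own bonds appear as C1-C9 with a bond order of 1.41 and C2-C4 with a bond order of 2.28. The two forming bonds have made 42% of their change in bond order on average. The pair of new bonds gives a synchronicity of 0.54 at the transition state. The blind forecast that the transition state would be central holds: this is a central transition state. At the transition state, C9-C2 is further along than C1-C4.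

Charge is my next question. Partner A has taken up 0.16 e of charge at the transition state. Partner B has given up 0.16 e of charge at the transition state. I compare C9 at two points: 0.39 e on C9 at the reactant end of the path, then 0.30 e on C9 at the transition state. I do the same for C1: -0.20 e on C1 at the reactant end of the path, then -0.07 e on C1 at the transition state.

Energies remain, and I want them in a fixed frame. What follows is free energy (low modes after Grimme, 1 atm) at ωB97M-V/def2-TZVP on geometries from B3LYP-D3(BJ)/def2-SVP in the gas phase wherever nothing else is named, with each barrier counted from the complex of the two partners. I look at the frontier orbitals before any barrier. The gap from the HOMO of partner A to the LUMO of partner B at B3LYP-D3(BJ)/def2-SVP, 6.8 eV, is smaller than the gap from the HOMO of partner B to the LUMO of partner A at B3LYP-D3(BJ)/def2-SVP, 7.2 eV.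

What does the whole step deliver? The two ends of the path are separated by a reaction energy of -30.9 kcal/mol in free energy (low modes after Grimme, 1 atm) between the minima at the two ends of the path at ωB97M-V/def2-TZVP//B3LYP-D3(BJ)/def2-SVP in the gas phase.

What does it cost to reach the saddle point? I take the partners apart. The electronic distortion energy of partner B at B3LYP-D3(BJ)/def2-SVP in the gas phase, 8.5 kcal/mol, is smaller than that of partner A, 31.1 kcal/mol. The 31.1 kcal/mol of electronic energy to distort partner A, the 8.5 kcal/mol of electronic energy to distort partner B and the electronic interaction energy of -14.3 kcal/mol between them add up to the barrier of 25.3 kcal/mol in electronic energy above the separated molecules at B3LYP-D3(BJ)/def2-SVP in the gas phase.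

One number is left, and I count it from the complex. The climb comes out as a barrier of 38.4 kcal/mol in free energy (low modes after Grimme, 1 atm) above the complex of the two partners at ωB97M-V/def2-TZVP//B3LYP-D3(BJ)/def2-SVP in the gas phase. The blind forecast of 33.0 kcal/mol for the barrier in free energy (low modes after Grimme, 1 atm) above the complex of the two partners at ωB97M-V/def2-TZVP//B3LYP-D3(BJ)/def2-SVP in the gas phase came out 5.4 kcal/mol too low.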